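Bonds to make and bonds to break, straight from the labelled scheme: `O=[C:9]=[CH:8]Br.CC(C)[C:7](C)=[C:1]=O>>CC(C)[C@:7]1(C)[C:9](=O)[C@@H:8](Br)[C:1]1=O`. As drawn, from left to right, this step is a [2+2] cycloaddition of two ketenes to a cyclobutane-1,3-dione.

Two bonds form, C8-C1 and C9-C7. No bond is marked as broken outright. C8-C9 drops to a single bond, and C7-C1 drops to a single bond. So all the bookkeeping sits on four carbons: C1, C7, C8 and C9.

Now the molecules. The bromoketene is `O=[C:9]=[CH:8]Br`. C9 is its central carbon, double-bonded to oxygen on one side and to C8 on the other. C8 is the end carbon, and it carries one hydrogen and the bromine. The other ketene is `CC(C)[C:7](C)=[C:1]=O`. Here C1 is the central carbon, double-bonded to oxygen and to C7. C7 is the end carbon, and it carries a methyl group and an isopropyl group, with no hydrogen on it.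

Note the pairing, easy to get backwards when redrawing: each new bond joins the central carbon of one ketene to the end carbon of the other. C8-C1 links the carbon bearing bromine to the central carbon of the dialkyl ketene. C9-C7 links the central carbon of the bromoketene to the carbon bearing the methyl and isopropyl groups.

What is new in the product, `CC(C)[C@:7]1(C)[C:9](=O)[C@@H:8](Br)[C:1]1=O`, is a four-membered carbon ring, running C7, C9, C8, C1 and back to C7. C9 and C1 are now ring carbonyl carbons, each with its oxygen and two ring neighbours. C8 bears hydrogen and bromine, C7 bears methyl and isopropyl, and both are drawn as stereocentres.

In this class two molecules meet at the saddle point; level, geometries and harmonic frequencies: B3LYP-D3(BJ)/def2-SVP, gas phase; both barriers count from the separated molecules. Vibrations keep half a quantum each even at absolute zero: the zero-point energy; its change on the way to the saddle point goes into the barrier. 18.2 kcal/mol in electronic energy, 18.9 kcal/mol with zero-point energy: a correction of +0.7 kcal/mol. In the 99 reactions counted for this class the median correction is +1.2 kcal/mol, four in five from +0.7 kcal/mol to +1.7 kcal/mol. What to try on a further reaction of the class: add 1.2 kcal/mol, allow a margin of 0.5 kcal/mol; at least four cases in five stayed inside that. For this reaction the sum is 19.4 kcal/mol, the computed barrier 18.9 kcal/mol: a gap of 0.5 kcal/mol, inside the margin.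

How often such an estimate holds was counted on some computed cases of the class; for further cases it may hold less often.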